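In `O=[CH:8]O.O[CH:7]=[O:6]>>O=[C:8](O)[CH:7](O)[OH:6]`, which bonds have to be made and broken, and how far does the barrier of this step move between two kinds of calculation?

Two bonds have to be made, C8-C7 and H8-O6, and one has to be broken, C8-H8, while C7-O6 drops to a single bond. By its class are meant the steps of two public data sets, computed anew, that share its pattern of bonds formed, broken and changed in order between the same elements.

Let us start with the molecules. Both are formic acid, `O=CO`: a single carbon carrying a hydrogen, a hydroxyl group and a doubly bonded oxygen. All the species as drawn are neutral, and the two reactants are the same compound, but they play different parts in this step.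

In `O=[CH:8]O`, the reacting atoms are the carbon C8 and its hydrogen H8. The doubly bonded oxygen and the hydroxyl group on C8 carry no labels, and no bond to them changes. In `O[CH:7]=[O:6]`, the reacting atoms are the carbon C7 and its doubly bonded oxygen O6. C7 also carries a hydrogen and a hydroxyl group, and these stay in place.

The carbon-hydrogen bond of one molecule thus adds across the carbon-oxygen double bond of the other: C8 goes to C7, and H8 goes to O6. All of this happens in the same step. At the saddle point, C8, H8, O6 and C7 form a ring of four atoms.

The product, `O=[C:8](O)[CH:7](O)[OH:6]`, is one molecule made from two, with a new carbon-carbon bond and a new hydroxyl group at O6. C7 now bears two hydroxyl groups, a hydrogen and C8, which has kept its doubly bonded oxygen and its hydroxyl group.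

Both barriers are electronic energies in the gas phase, counted from the separated molecules, on geometries from B3LYP-D3(BJ)/def2-SVP. At B3LYP/def2-SVP this step's barrier is 71.7 kcal/mol, at B3LYP-D3(BJ)/def2-SVP 69.2 kcal/mol: a move by -2.5 kcal/mol. In its class, 89 steps computed alike, the same change comes to -4.8 kcal/mol in the median and to between -6.6 kcal/mol and -3.8 kcal/mol in eight of ten: this step lies over the upper end of that span. What to allow for on a next step of this class computed alike: 1.8 kcal/mol around the barrier at B3LYP/def2-SVP with the class's median added, as in eight of ten or more of these steps. On this step itself 71.7 kcal/mol with the median added gives 66.9 kcal/mol, 2.3 kcal/mol from the 69.2 kcal/mol at B3LYP-D3(BJ)/def2-SVP: outside that allowance; without the median added the miss is 2.5 kcal/mol; this step is itself among the 89 steps counted.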